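The question is which bonds change in `O=[C:6](O)[CH2:4][C:5](O)=[O:7]>>O=[C:6](O)[O:7][C:5](O)=[CH2:4]`, how high the barrier of this step is in two kinds of calculation, and what to allow for on a next step of its class. C6-O7 forms and C4-C6 breaks, and these are the two bonds that have to be made and broken. What is called its class here: steps of two public data sets, computed anew, whose bonds form, break and change in order between the same elements and in the same pattern as this one's. The reactant is malonic acid, a neutral molecule with two carboxyl groups joined through the methylene carbon C4. C4 bears two hydrogens and has single bonds to C5 and C6. C5 is the carbon of one carboxyl group: it bears O7 as its carbonyl oxygen, along with a hydroxyl group. C6 is the carbon of the other carboxyl group, and it bears a carbonyl oxygen and a hydroxyl group, neither of them labelled. The step involves this one molecule and no partner, and reactant and product are isomers. The carboxyl group of C6 stays whole and changes its point of attachment, from the carbon C4 to the oxygen O7. Every hydrogen stays on the atom that bears it in the reactant. C4-C5 rises to a double bond, and C5-O7 drops to a single bond. At the saddle point C4, C5, C6 and O7 form a ring of four atoms. In the product, O7 is the link between C5 and C6, and C6 bears three oxygens. C5 now bears O7 and its hydroxyl group and is doubly bonded to C4, which has become a methylene end.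

Electronic energies in the gas phase, barriers from the minimum at the reactant end of the path; both levels on geometries from B3LYP-D3(BJ)/def2-SVP. The barrier of this step: 69.3 kcal/mol at M06-2X/def2-TZVP; 69.0 kcal/mol at ωB97M-V/def2-TZVP; the move, -0.3 kcal/mol. For that change the class's median is -0.4 kcal/mol over 241 steps computed alike; eight of ten lie between -1.3 kcal/mol and +0.7 kcal/mol; this step lies inside that span. Between M06-2X/def2-TZVP and ωB97M-V/def2-TZVP the class's median move is small, -0.4 kcal/mol: on a next step of this class computed alike it is the allowance that counts: 1.1 kcal/mol around the barrier at M06-2X/def2-TZVP with the median added, as in eight of ten or more of these steps. For this step too the sum came within the allowance: 68.9 kcal/mol, 0.1 kcal/mol from its barrier at ωB97M-V/def2-TZVP; without the median added the miss is 0.3 kcal/mol; this step is itself among the 241 steps counted.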